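`CC[C@@:1]1(C2CC2)[CH2:5][C:8](=O)[O:9]1>>CC[C:1](C1CC1)=[CH2:5].O=[C:8]=[O:9]`

`CC[C@@:1]1(CC(=O)OC)[CH2:5][C:8](=O)[O:9]1>>CC[C:1](CC(=O)OC)=[CH2:5].O=[C:8]=[O:9]`

Each of the two reactions drawn here, read from left to right, is a loss of carbon dioxide from a beta-lactone ([2+2] cycloreversion to an alkene).

The single change between the two structures is the group on C1: the cyclopropyl member carries a three-membered carbon ring there, and the (methoxycarbonyl)methyl member carries a methylene that leads on to a methyl ester. Each starting molecule is built on a four-membered lactone ring of three carbons and one oxygen. In both members, C1 bears an ethyl group besides the changed group and is joined to the ring methylene C5 and the ring oxygen O9; C8 is the carbonyl carbon, joined to C5 and O9. In both reactions the two ring bonds C5-C8 and C1-O9 break. C1-C5 rises to a double bond, and O9-C8 rises to a double bond. The changed group sits directly on C1, an atom that gives up its bond to O9. The products are carbon dioxide, made up of C8, O9 and the carbonyl oxygen, and an alkene whose C5 end is a plain methylene and whose C1 end bears the ethyl group and the changed group. The cyclopropyl ring and the methyl ester come through intact as drawn.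

The energies at both levels rest on the geometries optimised at B3LYP-D3(BJ)/def2-SVP; the zero of both barriers is the reactant at its lowest located minimum; gaps of 1.0 kcal/mol or less are left uncalled; the numbers compared are electronic energies in the gas phase.

At B3LYP/def2-SVP the calculation gives 31.9 kcal/mol for the cyclopropyl member and 36.3 kcal/mol for the (methoxycarbonyl)methyl member: the two lie 4.4 kcal/mol apart, and the cyclopropyl member has the lower barrier.

For the cyclopropyl member the barrier at B3LYP-D3(BJ)/def2-SVP is 31.4 kcal/mol, for the (methoxycarbonyl)methyl member it is 35.1 kcal/mol, a gap of 3.7 kcal/mol with the cyclopropyl member as the lower.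

Between B3LYP/def2-SVP and B3LYP-D3(BJ)/def2-SVP the two barriers move by -0.5 kcal/mol (the cyclopropyl member) and -1.2 kcal/mol (the (methoxycarbonyl)methyl member); the gap between the two, counted as the (methoxycarbonyl)methyl member's barrier less the cyclopropyl member's, changes from +4.4 kcal/mol to +3.7 kcal/mol, by 0.7 kcal/mol.

Among 196 counted pairs that 106 reactions of the class form, the same change of level moves a barrier by 0.7 kcal/mol in the median and a pair's gap by 0.2 kcal/mol, sizes without sign; eight of ten gaps move by 0.4 kcal/mol or less; of the 147 pairs whose gap is called at B3LYP/def2-SVP, the order is kept at B3LYP-D3(BJ)/def2-SVP by 144, turned round by none and too close to call for 3; this pair is among those counted.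

When a further pair of the class is taken up, take the gap at B3LYP/def2-SVP as the estimate of the gap at B3LYP-D3(BJ)/def2-SVP, usually to within 0.4 kcal/mol; a single barrier is another matter: its median move, 0.7 kcal/mol, is at least twice the gap's, 0.2 kcal/mol; what is counted is how the change of level carries through a pair, not the error of either level.

The gap of this pair moves by 0.7 kcal/mol, which lies beyond the 0.4 kcal/mol of eight in ten; the cyclopropyl member has the lower barrier at B3LYP/def2-SVP and at B3LYP-D3(BJ)/def2-SVP alike: the order holds.

How often such an estimate holds was counted on some computed cases of the class; for further cases it may hold less often.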